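Two bonds have to be made and one broken in `CC(C)(c1ccc(Cl)cc1)[C:6]#[CH:4].Cl[B:1](Cl)[Cl:7]>>CC(C)(c1ccc(Cl)cc1)/[C:6](=[CH:4]/[B:1](Cl)Cl)[Cl:7]`: C4-B1 and C6-Cl7 form, and B1-Cl7 breaks. As drawn, from left to right, this step is a haloboration of an alkyne, boron and the halogen adding to one side over four centres. The left side holds two molecules. The first is a terminal alkyne, in which C4 carries one hydrogen and is triply bonded to C6. C6 is joined to a carbon that bears two methyl groups and a benzene ring, and that ring has a chlorine atom opposite its point of attachment. The second molecule is boron trichloride, in which B1 carries three chlorine atoms, Cl7 among them. The right side holds one molecule, an alkenyl dichloroborane. Cl7 passes from B1 to C6. In the product, B1 is bound to C4 and to two chlorine atoms, C4 also bears a hydrogen, and C6 bears Cl7 and the carbon with the two methyl groups. C4-C6, drawn as a triple bond on the left, is drawn as a double bond on the right. Across that double bond, B1 and Cl7 stand cis to each other, and the hydrogen on C4 stands cis to the carbon with the two methyl groups. The chlorine atom on the benzene ring has no label in the drawing, and the labelled atoms are C4, C6, B1 and Cl7. Electronic energies in the gas phase are used throughout; a reaction energy is the difference between the separate, relaxed molecules of the two sides; both levels are run on one set of geometries, from B3LYP-D3(BJ)/def2-SVP. This step's reaction energy is -18.3 kcal/mol at M06-2X/def2-TZVP and -19.8 kcal/mol at ωB97M-V/def2-TZVP; that is a shift of -1.5 kcal/mol. Over 87 counted steps of this class, the same change of level shifts the reaction energy by -1.3 kcal/mol in the median, by -1.8 kcal/mol to -0.6 kcal/mol in eight of ten; this step, one of those counted, lies inside that span. As to a further step of the class, take 1.3 kcal/mol off its reaction energy at M06-2X/def2-TZVP to estimate the one at ωB97M-V/def2-TZVP, give or take 0.7 kcal/mol, as far as that span reaches from the median; such a margin covers the move from one level to the other and says nothing of the error left at the second; 0.7 kcal/mol of margin on a median of 1.3 kcal/mol is more than half: what carries to a further step is the direction of the shift more than its size. Applied to this step, the rule turns -18.3 kcal/mol into -19.6 kcal/mol (less 1.3 kcal/mol); the value computed at ωB97M-V/def2-TZVP is -19.8 kcal/mol; the two values lie 0.2 kcal/mol apart, inside the margin; taken over unchanged, the value at M06-2X/def2-TZVP would lie 1.5 kcal/mol from the one at ωB97M-V/def2-TZVP.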